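Let us put the two structures on the board, `C1COC([C:1]([O:2][CH2:5][CH:6]=[CH2:4])=[CH2:9])O1` on the left and `C1COC([C:1](=[O:2])[CH2:9][CH2:4][CH:6]=[CH2:5])O1` on the right. The forecaster's first thought on seeing them is that six atoms, C9, C1, O2, C5, C6 and C4, would close into a loop and pass the bonds around it. The drawing itself tells us what has to happen. O2-C5 breaks. C9-C4 forms. C1-O2 rises to a double bond and C9-C1 drops to a single bond. On the allyl side C5-C6 rises to a double bond and C6-C4 drops to a single bond. C1 also carries the five-membered ring with two oxygens, and that ring is drawn the same on both sides.

From there the forecaster reasoned toward a barrier. It thought that some positive charge would develop at C1 as the carbon-oxygen bond loosens. The forecaster mistakenly argued that the two ring oxygens could steady that charge (a saturated carbon separates them from C1, and they withdraw electrons inductively), and on that premise it expected the barrier to come out a bit below that of the unsubstituted parent. For the geometry, the forecaster expected the breaking carbon-oxygen bond to be more stretched from its usual length than the new carbon-carbon bond is made. The forecaster judged that bond formation would stand about midway, and it concluded that the transition state should be central.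

Now we go through what the calculation has, beginning with the geometry. The reacting atoms form a ring of six atoms in a chair, and the path has a single stage. We take the breaking bond as our starting question: the optimised path has O2-C5 at 1.43 Å at the reactant end of the path, and at the saddle point we find O2-C5 at 1.92 Å at the transition state. The forecast of 1.92 Å for O2-C5 came out exactly right, which counts as a hit. The other end of the loop is the new carbon-carbon contact, where the saddle point shows C9-C4 at 2.35 Å, against C9-C4 at 1.55 Å at the product end of the path. On this distance, the blind forecast of 2.27 Å for C9-C4 at the transition state came out 0.08 Å too short, which counts as a hit.

How far have the bonds come by then? A word on the measure: by bond order is meant the Wiberg bond order in the IAO basis, by charge the IAO charge, at B3LYP-D3(BJ)/def2-SVP. The computed structure has a bond order of 0.44 for O2-C5 at the transition state and a bond order of 0.31 for C9-C4. In terms of progress, O2-C5 stands at 52% of its change in bond order, while C9-C4 stands at 31% of its change in bond order. Averaged, the two forming and breaking bonds have made 42% of their change in bond order on average. Concerning the position of the saddle point, the blind forecast that the transition state would be central holds: the transition state is central.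

That leaves the height of the climb, and we need a convention for it: energies are given in electronic energy at ωB97M-V/def2-TZVP//B3LYP-D3(BJ)/def2-SVP in the gas phase, unless something else is named, and a barrier is counted from the reactant at its lowest located minimum. For the overall energy change we write down a -19.1 kcal/mol reaction energy in electronic energy between the separate, relaxed molecules of the two sides at ωB97M-V/def2-TZVP//B3LYP-D3(BJ)/def2-SVP in the gas phase. One functional we can set beside ours yields a 30.8 kcal/mol barrier in electronic energy above the reactant at its lowest located minimum at ωB97X-D/def2-TZVP//B3LYP-D3(BJ)/def2-SVP in the gas phase. The calculation then gives a 30.4 kcal/mol barrier in electronic energy above the reactant at its lowest located minimum at ωB97M-V/def2-TZVP//B3LYP-D3(BJ)/def2-SVP in the gas phase. The blind forecast of 27.0 kcal/mol for the barrier in electronic energy above the reactant at its lowest located minimum at ωB97M-V/def2-TZVP//B3LYP-D3(BJ)/def2-SVP in the gas phase came out 3.4 kcal/mol too low.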